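`c1ccc([N-:4][N+:7]#[CH:3])cc1.[CH2:8]=[O:2]`

Take a look at what sits on the atoms that react. N4 carries a phenyl ring and a formal negative charge. Its neighbour N7 carries a formal positive charge and no group of its own. C3, at the end of that chain, holds one hydrogen. In the partner, C8 holds two hydrogens and O2 holds no group at all. Here is the step as drawn: `c1ccc([N-:4][N+:7]#[CH:3])cc1.[CH2:8]=[O:2]>>c1ccc([N:4]2[N:7]=[CH:3][O:2][CH2:8]2)cc1`. The step drawn here, read from left to right, is a 1,3-dipolar cycloaddition of a nitrile imine to a carbonyl group.

What is each molecule, then? The left-hand one is an open chain of three atoms, C3, N7 and N4, with the phenyl ring on the N4 end. C3 and N7 share a triple bond, and N7 and N4 are drawn with a single bond. The right-hand one is formaldehyde, with C8 joined to O2 by a double bond.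

Which atoms meet? Each end of the chain joins one end of the carbonyl group: C3 bonds to O2, and N4 bonds to C8. Two bonds form, C3-O2 and N4-C8. And the multiple bonds? The C3-N7 triple bond becomes a double bond, and the O2-C8 double bond drops to a single bond. What about the formal charges? On the right-hand side, N7 and N4 bear none. The phenyl ring stays on N4, and the hydrogens stay on C3 and C8.

What is new in the product? A five-membered ring, closed by those two new bonds: C3 now bears oxygen beside its hydrogen, and C8 now bears nitrogen.

Geometries from B3LYP-D3(BJ)/def2-SVP; on them electronic energies in the gas phase, barriers from the separated molecules. Between M06-2X/def2-TZVP and ωB97M-V/def2-TZVP this step's barrier moves by -1.6 kcal/mol: from 5.8 kcal/mol to 4.2 kcal/mol. The class's own record, 35 steps computed alike: a median move of -2.0 kcal/mol, eight of ten from -3.3 kcal/mol to -1.5 kcal/mol: this step lies inside that span. A next step of this class computed alike: its barrier at M06-2X/def2-TZVP plus the class's median, give or take 1.3 kcal/mol, is what to expect at ωB97M-V/def2-TZVP: it held in eight of ten or more of these steps. For this step the sum is 3.8 kcal/mol and the barrier at ωB97M-V/def2-TZVP 4.2 kcal/mol: 0.4 kcal/mol apart, within the allowance; with nothing added the two barriers lie 1.6 kcal/mol apart; this step is itself among the 35 steps counted.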